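The bonds to be made and broken are those of `C[NH:6][CH:3]=O.[H]/N=[CH:4]\[CH2:5]C>>C[CH2:5][CH:3]=O.[H]/N=[CH:4]\[NH:6]C`: C5-C3 and C4-N6 form, C5-C4 and N6-C3 break. Its class: steps of two public data sets, computed anew, in which bonds between the same elements form, break and change their order in the same pattern. One reactant is a formamide, `C[NH:6][CH:3]=O`. Its carbonyl carbon C3 carries one hydrogen, the oxygen of the carbon-oxygen double bond and the amide nitrogen N6, and N6 bears a methyl group and one hydrogen. The other reactant, `[H]/N=[CH:4]\[CH2:5]C`, is the imine of propanal. Its nitrogen carries one hydrogen and has no label, as none of its bonds changes. The imine carbon C4 carries one hydrogen, the carbon-nitrogen double bond and the methylene carbon C5, and C5 bears two hydrogens and a methyl group. N6-C3 is the single bond of the amide, between the carbonyl carbon and its nitrogen. C5-C4 is the carbon-carbon single bond that joins the ethyl group to the imine carbon. The two molecules thus trade groups: the methylamino group, N6 with its methyl and hydrogen, passes from C3 to C4, and the ethyl group, C5 with its methyl, passes from C4 to C3. Every hydrogen stays on the atom that carries it as drawn, and the carbon-oxygen and carbon-nitrogen double bonds stand on both sides of the arrow. All four molecules as drawn are neutral and open-chain. At the saddle point the reacting atoms C3, N6, C4 and C5 form a ring of four atoms. The products are propanal, `C[CH2:5][CH:3]=O`, in which C3 now bears the ethyl group through the new bond C5-C3, and a formamidine, `[H]/N=[CH:4]\[NH:6]C`, in which C4 now bears the methylamino group through the new bond C4-N6. Gas phase, electronic energies, barriers from the separated molecules; the geometries come from B3LYP-D3(BJ)/def2-SVP. Between M06-2X/def2-TZVP and ωB97M-V/def2-TZVP this step's barrier moves by +1.6 kcal/mol: from 85.1 kcal/mol to 86.7 kcal/mol. That move has a median of +1.3 kcal/mol in its class (34 steps computed alike) and runs from +0.6 kcal/mol to +1.8 kcal/mol in eight of ten: this step lies inside that span. In eight of ten or more of these steps the class's median, added to the barrier at M06-2X/def2-TZVP, gave the barrier at ωB97M-V/def2-TZVP to within 0.7 kcal/mol: on a next step of the class computed alike allow for that much. On this step itself 85.1 kcal/mol with the median added gives 86.4 kcal/mol, 0.3 kcal/mol from the 86.7 kcal/mol at ωB97M-V/def2-TZVP: within that allowance; without the median added the miss is 1.6 kcal/mol; this step is one of the 34 steps counted.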